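The case starts at the reactant end of the path, with `COC(=O)[C:5]1=[C:10](Oc2ccccc2)[N:6](C)[C:3](=[O:8])[C:9]1=[O:7]`, a molecule built on a five-membered ring. Going round that ring, one meets C5, C10, N6, C3 and C9. C5 carries the methyl ester group and is joined by a double bond to C10, which carries the phenoxy group. N6 carries a methyl group. C3 and C9 are neighbouring carbonyl carbons, with O8 on C3 and O7 on C9. C3 stands between N6 and C9, and C9 is bonded to C5.

The step as drawn is `COC(=O)[C:5]1=[C:10](Oc2ccccc2)[N:6](C)[C:3](=[O:8])[C:9]1=[O:7]>>COC(=O)[C:5](/[C:10](Oc1ccccc1)=[N:6]/C)=[C:9]=[O:7].[C-:3]#[O+:8]`. As drawn, from left to right, this step is a loss of carbon monoxide from a pyrrole-2,3-dione to an imidoylketene.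

Reading the two sides against each other, one finds that two bonds break: N6-C3 and C3-C9. C3 has then lost both of its ring neighbours, and it leaves with O8 as `[C-]#[O+]`. The other product, `C/[N:6]=[C:10](\Oc1ccccc1)[C:5](=[C:9]=[O:7])C(=O)OC`, has no ring left in the part that came from the five ring atoms. In it, N6 and C10 are joined by a double bond, C5 and C10 by a single bond, and C9 and C5 by a double bond. C9 is now bonded to C5 and O7 alone. The methyl group stays on N6, the phenoxy group on C10 and the ester group on C5.

Two conventions apply from here on. The level is B3LYP-D3(BJ)/def2-SVP in the gas phase and the energies are given in electronic energy, unless something else is named; a barrier is counted from the minimum at the reactant end of the path. By bond order is meant the Wiberg bond order in the IAO basis.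

The atoms to follow are C3 and its two ring neighbours, N6 and C9. What are the lengths of N6-C3 and C3-C9 at the start of the stretch in which the bonds change? 1% into the stretch of the path in which the bonds change, the electronic energy at B3LYP-D3(BJ)/def2-SVP in the gas phase stands at 10.7 kcal/mol above the minimum at the reactant end of the path; N6-C3 is 1.44 Å long (bond order 1.03), C3-C9 is 1.68 Å long (0.80).

Where does the transition state lie on that stretch? The transition state comes at 54% of the stretch of the path in which the bonds change. How high does it stand? The climb comes out as a barrier of 42.7 kcal/mol in electronic energy above the minimum at the reactant end of the path at B3LYP-D3(BJ)/def2-SVP in the gas phase. Beside it stands a barrier of 40.4 kcal/mol in electronic energy above the minimum at the reactant end of the path at ωB97M-V/def2-TZVP//B3LYP-D3(BJ)/def2-SVP in the gas phase. How far have the bond changes come at that saddle point? Judged by how far the bond changes have come at the transition state, 71% on average (under 40% early, over 60% late), the transition state is late; the per cent of the stretch says where it lies on the way, which is another measure. The path has a single stage.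

And what has become of N6-C3 and C3-C9 towards the close of the stretch? 97% into the stretch of the path in which the bonds change, the electronic energy at B3LYP-D3(BJ)/def2-SVP in the gas phase stands at 37.8 kcal/mol above the minimum at the reactant end of the path; N6-C3 is 2.52 Å long (bond order 0.10), C3-C9 is 2.77 Å long (0.03).

The point at 97% of that stretch is not the path's end: its energy stands 5.3 kcal/mol above the minimum at the product end of the path. The step as a whole carries a reaction energy of 32.5 kcal/mol in electronic energy between the minima at the two ends of the path at B3LYP-D3(BJ)/def2-SVP in the gas phase. On the same geometries the more reliable ωB97M-V/def2-TZVP gives this step a reaction energy of +24.0 kcal/mol.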